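Which bonds have to be made and broken between the named atoms of `NC1N[CH2:2][C:7]1(O)[OH:8].[CH2:3]=[CH2:4]>>NC(N[CH2:2][CH2:4][CH3:3])[C:7](O)=[O:8]`?

A class here gathers steps in which the same bonds change; in this step a carbon-carbon bond forms, a carbon-hydrogen bond forms, a carbon-carbon bond breaks, a hydrogen-oxygen bond breaks, a carbon-oxygen single bond becomes a double bond and a carbon-carbon double bond becomes a single bond; its fellow members are steps that start from two molecules, from a public data set, recomputed here. The sorting looks at the changing bonds and at which of them share an atom, at nothing beyond in the molecules; the members hold up to 10 non-hydrogen atoms.

C3-H8 and C2-C4 have to be made; O8-H8 and C2-C7 have to be broken. C7-O8 rises to a double bond, and C4-C3 drops to a single bond.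

What carries these atoms in the first molecule? It is a four-membered ring of three carbons and one nitrogen. C2 is a methylene carbon, bonded to the ring nitrogen and to C7. C7 bears two hydroxyl groups, and O8 with its H8 is one of them. The remaining ring carbon, bonded to C7 and to the ring nitrogen, bears an amino group.

And the second molecule? It is ethene, with C3 and C4 as its two methylene ends.

Which atoms make up the ring at the saddle point? The reacting atoms form a ring of six atoms: C2, C4, C3, H8, O8 and C7.

What is new in the product? The four-membered ring is open. The nitrogen now bears a propyl group made of C2, C4 and C3, with C3 as a methyl carbon holding the former H8. C7 is now a carboxylic acid carbon, with O8 as its carbonyl oxygen.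

The two barriers are taken from the separated molecules; one level serves throughout, B3LYP-D3(BJ)/def2-SVP in the gas phase, for geometries and harmonic frequencies too; in this class two molecules meet at the saddle point. Zero-point energy is what a molecule's vibrations keep at absolute zero; a barrier takes in its change from starting point to saddle point. This step's barrier: 54.1 kcal/mol in electronic energy, 51.8 kcal/mol with zero-point energy; the correction is -2.3 kcal/mol. 67 steps counted for the class: a median correction of -2.2 kcal/mol, four in five between -3.3 kcal/mol and -1.3 kcal/mol; this step's correction lies inside that range. A margin of 1.1 kcal/mol around the electronic barrier less 2.2 kcal/mol took in at least four in five of these steps: keep it for a further step. Applied here the rule yields 51.9 kcal/mol, the calculation 51.8 kcal/mol; that leaves 0.1 kcal/mol, which is inside the margin. B3LYP-D3(BJ)/def2-SVP puts this step's electronic barrier too low: on the same geometries ωB97M-V/def2-TZVP gives 65.5 kcal/mol.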